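The question: how far along its path does the saddle point of this step lie, and where does that place the step among the others of its class?

The groups at the reacting atoms can be read directly from the reaction as drawn: `Fc1cccc(/[CH:9]=[S+:8]/[O-:3])c1.CS[CH:1]=[CH2:4]>>CS[C@H:1]1[C@@H:9](c2cccc(F)c2)[S:8][O:3][CH2:4]1`. In one reactant, `Fc1cccc(/[CH:9]=[S+:8]/[O-:3])c1`, C9 carries a meta-fluorophenyl group and one hydrogen and is doubly bonded to S8, which in turn carries O3. The drawing puts a formal positive charge on S8 and a formal negative charge on O3. The fluorine is attached to none of the reacting atoms: it sits on the benzene ring, meta to the ring carbon joined to C9. In the other reactant, `CS[CH:1]=[CH2:4]`, C1 and C4 are the two ends of a carbon-carbon double bond. C1 carries a methylthio group, joined through its sulfur, and one hydrogen; C4 is a methylene end with two hydrogens and no other group.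

The step drawn here, read from left to right, is a 1,3-dipolar cycloaddition of a sulfine (a thiocarbonyl oxide) to an alkene.

The chain C9, S8, O3 of the sulfine adds across C1 and C4 of the alkene, with C9 and O3 as its two ends. Two new bonds form: C9-C1 joins the aryl-bearing carbon to the carbon with the methylthio group, and O3-C4 joins the oxygen to the methylene end. Nothing on the drawing breaks outright: C9-S8 drops to a single bond, and C1-C4 drops to a single bond. O3 and S8 remain joined, drawn with a single line on both sides of the arrow, and the formal charges are gone from the drawn product.

That product is `CS[C@H:1]1[C@@H:9](c2cccc(F)c2)[S:8][O:3][CH2:4]1`. Going round it, C1 is bonded to C9, C9 to S8, S8 to O3, O3 to C4, and C4 back to C1, so the ring holds five atoms: three carbons, one sulfur and one oxygen. The methylthio group stays on C1 and the meta-fluorophenyl group stays on C9, so the two substituted carbons are neighbours in the ring, and both are drawn as stereocentres of defined configuration. C4 is now a ring methylene, bonded to O3. Both new bonds belong to the same step: at the saddle point the reacting atoms C9, S8, O3, C4 and C1 form a ring of five atoms, in an endo arrangement.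

At B3LYP-D3(BJ)/def2-SVP in the gas phase: electronic energies, counted from the complex of the two partners; a bond's progress is the share made of its change in Wiberg bond order between the path's two ends. The step has a barrier of 15.8 kcal/mol and a reaction energy of -29.6 kcal/mol. At the saddle point C9-C1 measures 2.35 Å (bond order 0.31) and O3-C4 measures 1.97 Å (bond order 0.43). At the saddle point the two forming bonds have come 38% of their way on the mean; its class, 299 steps computed alike, has a median of 37%, with eight of ten from 33% to 39%: this step lies at the upper edge of that span, within a point of its end. These steps split at their median reaction energy, -30.6 kcal/mol: the more downhill half has its saddle points at a median of 36%, the other half at 38%: in this class the bonds have come less far at the saddle points of the more downhill steps; this step is of the less downhill half. Three classes, computed alike and ordered by their median reaction energies, each with that median and, behind it, the median of how far the bonds have come at its saddle points: 158 steps of the kind a 1,3-dipolar cycloaddition of an azimine to an alkyne: -51.5 kcal/mol, 30%; this step's own class, 299 steps: -30.6 kcal/mol, 37%; 74 steps of the kind a loss of dinitrogen from a 2,5-disubstituted tetrazole to a nitrile imine: +20.4 kcal/mol, 68%. Eight of ten or more of the steps of this step's class keep within 4 points of its median; allow for as much on a next step of the class; less far the more downhill that next step is. The def2-SVP basis is too small for the bonds of oxidised sulfur. On the same geometries the more reliable ωB97M-V/def2-TZVP gives this step a barrier of 24.7 kcal/mol. At ωB97M-V/def2-TZVP the median reaction energy for this step's class would be about -27 kcal/mol in place of -30.6 kcal/mol.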